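The difluoromethyl member: `CC[C@@:3]1(C(F)F)[CH2:9][C:5](=O)[O:6]1>>CC[C:3](C(F)F)=[O:6].O=[C:5]=[CH2:9]`. The 2-methoxyphenyl member: `CC[C@@:3]1(c2ccccc2OC)[CH2:9][C:5](=O)[O:6]1>>CC[C:3](c1ccccc1OC)=[O:6].O=[C:5]=[CH2:9]`. The pair shown is made of two reactions of a single class: from left to right as drawn, a [2+2] cycloreversion of a beta-lactone to a ketene and a carbonyl compound each time.

One group is swapped between the two structures, the one on C3: the difluoromethyl member has a difluoromethyl group there, the 2-methoxyphenyl member a 2-methoxyphenyl group. The left-hand side of each reaction is a single molecule, the beta-lactone, which has a four-membered ring. Walking round that ring you meet C3, C9, C5 and O6, and then C3 again. The right-hand side of each reaction is two separate molecules: a ketone whose carbonyl unit is C3 and O6, and ketene, made of C9, C5 and the carbonyl oxygen that C5 carries on the left-hand side. Two ring bonds are gone on the right-hand side: C9-C3 breaks and O6-C5 breaks. The right-hand side has two double bonds that the left-hand side lacks. C3-O6, a single bond in the ring, is a double bond in the ketone, and C9-C5, a single bond in the ring, is a double bond in the ketene. The swapped group is bonded directly to C3, an atom whose bonds change, on both sides: on a ring carbon in the beta-lactone, on the carbonyl carbon in the ketone. In the 2-methoxyphenyl member the methoxy group sits on the benzene ring carbon next to the one bonded to C3. The ketene holds no part of the swapped group.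

One definition serves both members: right-hand side less left-hand side, taken between the separate, relaxed molecules of the two sides; lower means more negative or less positive, and a lower member is named only where the two differ by more than 1.0 kcal/mol; the reaction energies compared come from the single level B3LYP-D3(BJ)/def2-SVP, for the gas phase; structures are not part of the comparison: reactants and products are those of B3LYP-D3(BJ)/def2-SVP, and so are the harmonic frequencies; in the zero-point-corrected energy each molecule's electronic energy is raised by the zero-point energy of its harmonic vibrations. The reaction energies in electronic energy are 32.1 kcal/mol (the difluoromethyl member) and 28.5 kcal/mol (the 2-methoxyphenyl member): a difference of 3.6 kcal/mol, and the 2-methoxyphenyl member lies lower. Taken in the zero-point-corrected energy, the reaction energy is 26.7 kcal/mol in the difluoromethyl member's case and 23.6 kcal/mol in the 2-methoxyphenyl member's, so that the 2-methoxyphenyl member lies 3.1 kcal/mol lower. The 2-methoxyphenyl member's reaction energy less the difluoromethyl member's equals the energy of an exchange on paper, in which the 2-methoxyphenyl member's reaction runs forwards and the difluoromethyl member's backwards. As the kind of energy changes, the difluoromethyl member's reaction energy shifts by -5.4 kcal/mol, the 2-methoxyphenyl member's by -4.9 kcal/mol; the difference was -3.6 kcal/mol and becomes -3.1 kcal/mol: a change of 0.5 kcal/mol. Within the class (170 counted pairs from 138 reactions), signs aside, the median is 5.2 kcal/mol for a reaction energy's shift and 0.3 kcal/mol for a difference's change, and 0.6 kcal/mol bounds the change in eight pairs out of ten; of 136 pairs with a lower member in electronic energy, that member is still the lower in the zero-point-corrected energy in 128, the other one in none, and the call is too close in 8; that count includes this pair. Looking ahead to the next pair of this class, take the difference in the zero-point-corrected energy to be its value in electronic energy: within 0.6 kcal/mol of that value eight times out of ten; of the 136 ranked pairs the ranking survives in 128; for a single reaction energy the median shift is 5.2 kcal/mol, two times the difference's 0.3 kcal/mol or more; agreement between the two settings is counted; the accuracy of the harmonic treatment is a separate matter. The rule, applied to this pair, misses by 0.5 kcal/mol, within the 0.6 kcal/mol allowed; in electronic energy as in the zero-point-corrected energy, the lower reaction energy belongs to the 2-methoxyphenyl member.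

How often such an estimate holds was counted on some computed cases of the class; for further cases it may hold less often.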